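What could the forecaster see, and what not? It saw the two reactants, `C[N:1](O)[C:6]#N` and `C[O:7][CH3:5]`, and the two products, `C[O:7][C:6]#N` and `C[N:1](O)[CH3:5]`. It saw which bonds change. C5-N1 forms and O7-C6 forms. C5-O7 breaks and N1-C6 breaks. It saw that the four reacting atoms close a ring of four atoms at the transition state. It saw no energy, no length and no bond order.

What has to be known to guess a barrier from that? The forecaster reasoned that nothing helps the exchange: no catalyst, no charge, no solvent. It reasoned that the methyl carbon would have to be handed from oxygen to nitrogen inside the small ring, from the front side. Such a displacement at a saturated carbon should be very costly, the forecaster argued, because the carbon would have to keep both the leaving oxygen and the incoming nitrogen at a sharp angle. The forecaster concluded that the methyl transfer would set the height of the barrier, and that the barrier should be that of an unassisted four-centre exchange.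

What of the two distances at the methyl carbon? The forecaster expected both bonds to C5 to be strongly stretched and alike, with the forming one expected to be somewhat the longer. And where would the saddle point lie between the two sides? The forecaster judged it to be central.

The energies are electronic energies at B3LYP-D3/TZVP in the gas phase, each side as the set optimised it, each molecule on its own: the energies and the saddle point come from the RGD1 data set, which assigned the saddle point to this reaction with a trained classifier and reports no path followed from it at a DFT level. Ours are the bond orders (Wiberg, IAO basis) and the IAO charges, at B3LYP-D3(BJ)/def2-SVP on the set's geometries.

The geometry comes before the energy. How long is the new bond to nitrogen? The optimised saddle point has C5-N1 measuring 2.23 Å at the transition state; the forecast of 2.15 Å for C5-N1 came out 0.08 Å too short, which counts as a hit. How long is the bond that the methyl carbon gives up? The same structure has C5-O7 measuring 2.05 Å, and the forecast of 2.00 Å for C5-O7 came out 0.05 Å too short, which counts as a hit. The other two ring bonds complete the picture, with O7-C6 measuring 1.53 Å and N1-C6 measuring 1.45 Å.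

Lengths alone do not say how much bonding is left, and bond orders answer that. At the methyl carbon there is a bond order of 0.36 for C5-N1 beside a bond order of 0.39 for C5-O7. The bond order of C5-O7 at the transition state, 0.39, is smaller than that of N1-C6 at the cyano carbon, 0.90, and the new bond to oxygen has a bond order of 0.68 for O7-C6 at the transition state.

How far has each bond come, counted as a share of its own change? For the bonds that form: C5-N1 has made 35% of its change in bond order, and O7-C6 has made 57% of its change in bond order. For the bonds that break: C5-O7 has made 61% of its change in bond order, and N1-C6 has made 25% of its change in bond order. Over the whole ring, the four forming and breaking bonds have made 45% of their change in bond order on average. On the position of the saddle point, the blind forecast that the transition state would be central holds: the saddle point is central.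

Now the energies. What do the two sides differ by? The calculation gives a reaction energy that comes to -1.6 kcal/mol. The way back has a reverse barrier above the separate products that comes to 76.9 kcal/mol. How high is the forward climb? It comes out as a barrier of 75.3 kcal/mol above the separate reactants; the blind forecast of 82.0 kcal/mol for the barrier came out 6.7 kcal/mol too high.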